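Which bonds have to be made and broken in `C[O:5][C:3]Cc1ccccc1Cl.C[SiH3:7]>>C[O:5][C@H:3](Cc1ccccc1Cl)[SiH2:7]C`?

C3-Si7 and C3-H7 are the two bonds to make, and Si7-H7 is the one to break. The step drawn here, read from left to right, is an insertion of a singlet carbene into the Si-H bond of a hydrosilane. Let us take the molecules one at a time. On the left stands the carbene `C[O:5][C:3]Cc1ccccc1Cl`, and its reacting atom is C3, drawn with only two bonds. O5 is the oxygen of a methoxy group on C3. A methylene link joins C3 to a benzene ring, and that ring has a chlorine on the carbon next to the one bearing the link. Beside the carbene stands the silane `C[SiH3:7]`, in which Si7 carries three hydrogens, H7 among them. On the right there is one molecule, `C[O:5][C@H:3](Cc1ccccc1Cl)[SiH2:7]C`, and every atom of the two molecules on the left is found in it. The two atoms that shared the Si7-H7 bond on the left are now each bonded to C3. C3 has four bonds in this product and is drawn as a stereocentre with one defined configuration. Si7 has two hydrogens on this side, and the new C3-Si7 bond joins the two halves of the product.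

The level is B3LYP-D3(BJ)/def2-SVP in the gas phase, for geometries and harmonic frequencies too; both reaction energies are differences between the separate, relaxed molecules of the two sides, product side less reactant side; the class is one in which two molecules become one; free energies are for ideal gases at 298.15 K, each species at 1 atm. In electronic energy the reaction energy is -75.8 kcal/mol, in free energy -59.6 kcal/mol: this step's correction comes to +16.2 kcal/mol. The entropy term alone comes to +11.6 kcal/mol: the product is one molecule where two moved and turned freely, and that motion is now vibration; the remaining +4.6 kcal/mol of the correction comes from zero-point energy and thermal enthalpy. Across all classes, over 22,021 computed steps in which two molecules become one (none larger than 28 non-hydrogen atoms), the corrections centre on a median of +18.1 kcal/mol, with four in five between +16.1 kcal/mol and +19.7 kcal/mol; for a step whose class is not counted, that gives: electronic reaction energy plus 18.1 kcal/mol, margin 2.0 kcal/mol. That margin comes from the classes counted, most of them cycloadditions, and does not hold for every class: many steps that join two molecules add only about 15 kcal/mol. The 39 steps counted for this class have their median correction at +16.8 kcal/mol, and four in five of the corrections lie between +15.1 kcal/mol and +18.3 kcal/mol; this step's own correction lies inside that range. On a further step of the class the estimate of the reaction energy in free energy is its electronic reaction energy plus 16.8 kcal/mol, give or take 1.7 kcal/mol (how far that range reaches from its median); such a margin covers the correction alone and says nothing of how accurate either reaction energy is. Worked on this step, the rule by the count of molecules gives -57.7 kcal/mol; computed: -59.6 kcal/mol; 1.9 kcal/mol apart, inside the count's margin of 2.0 kcal/mol. The class's rule yields -75.8 kcal/mol plus 16.8 kcal/mol, that is -59.0 kcal/mol, and leaves 0.6 kcal/mol to the computed -59.6 kcal/mol: inside the class's margin of 1.7 kcal/mol; here the class's rule comes nearer.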